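Look at what the forecaster had in front of it: two structures, the bonds that change, the level, the medium and the question asked. It saw no number of the calculation. You get the same starting view, so read the reaction with care: `C/[N+:2]([CH2-:1])=[CH:3]/[C:8](C)=O.COB(OC)[C:4]#[CH:9]>>COB(OC)[C:4]1=[CH:9][C@@H:3]([C:8](C)=O)[N:2](C)[CH2:1]1`.

As drawn, from left to right, this step is a 1,3-dipolar cycloaddition of an azomethine ylide to an alkyne.

Partner A is `[CH2-:1]/[N+:2](C)=[CH:3]\[C:8](C)=O`, which bears C1, N2, C3 and C8, and partner B is `[CH:9]#[C:4]B(OC)OC`, which bears C4 and C9.

Now read the labels. In partner A, N2 stands between C1, a bare methylene end, and C3, which carries the acetyl group through C8. In partner B, C4 carries a boron atom with its two methoxy groups, and C9 carries only a hydrogen. C4 and C9 share a triple bond in partner B and a double bond in the product, while the N2-C3 double bond of partner A becomes a single bond. Two bonds form, C3-C9 and C1-C4, and a five-membered ring closes through C1, N2, C3, C9 and C4.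

What would you expect from that alone? The forecaster reasoned that the acetyl group would stabilise the ylide and raise the barrier. It also expected the joining of two molecules to pay a penalty for lost translational and rotational freedom. The forecaster judged the step strongly exergonic, so it expected a transition state that comes early, with both forming bonds still long. For the two distances, the forecaster argued that the acetyl group would pull density out of C3. The forecaster took that to leave C1 the more nucleophilic end of the dipole, which is probably mistaken, as the enolate-like C3 usually has that role, and on that premise it expected C1-C4 to be somewhat shorter than C3-C9. The forecaster also pictured the boron accepting density at C4 as that bond closes, probably a mistaken reason to favour C1-C4, since the boron makes the far carbon, C9, the more electrophilic one.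

Now the calculation. It locates a saddle point with a single imaginary frequency of 332i cm-1, and the path runs in one stage. What do the frontier orbitals of the separate partners look like? Here the gap from the HOMO of partner B to the LUMO of partner A at B3LYP-D3(BJ)/def2-SVP, 6.4 eV, is larger than the gap from the HOMO of partner A to the LUMO of partner B at B3LYP-D3(BJ)/def2-SVP, 4.8 eV. Before any charge is quoted, note that the charges are IAO charges and the bond orders are of Wiberg's kind, in the IAO basis, at B3LYP-D3(BJ)/def2-SVP. How much charge crosses between the partners? At this point partner A has given up 0.20 e of charge at the transition state, and partner B has taken up 0.20 e of charge at the transition state.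

How far apart are the reacting carbons? The optimised structure has C3-C9 measuring 2.18 Å at the transition state. The forecast of 2.38 Å for C3-C9 turned out 0.20 Å too long. The other new contact comes with C1-C4 measuring 2.44 Å. The forecast of 2.22 Å for C1-C4 turned out 0.22 Å too short. For comparison, the ring in the product has C3-C9 measuring 1.51 Å at the product end of the path and C1-C4 measuring 1.51 Å.

What does the motion across the saddle look like? In the computed mode, C3-C9 makes up 63% of the stretching of the two forming bonds in the imaginary mode, and C1-C4 makes up 37% of the stretching of the two forming bonds in the imaginary mode.

And how far have the bonds come? The two new contacts carry a C3-C9 bond order of 0.35 at the transition state and a C1-C4 bond order of 0.25. Around them stand a C9-C4 bond order of 2.47, a C3-C8 bond order of 1.11 and a C1-N2 bond order of 1.40. Measured along the way to the product, C3-C9 has covered 34% of the way to its product bond order, and C1-C4 has covered 24% of the way to its product bond order. The two forming bonds have made 29% of their change in bond order on average. The blind forecast that the transition state would be early holds: this is an early transition state.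

That leaves the climb, and you need its terms before any figure: unless something else is named, barriers are counted from the separated molecules and given in free energy (low modes after Grimme, 1 atm), in the gas phase, at PBE0-D3(BJ)/def2-TZVP//B3LYP-D3(BJ)/def2-SVP. How high is it? Keeping the structures of the saddle point and of the minima on both sides as B3LYP-D3(BJ)/def2-SVP gave them, the barrier in free energy (low modes after Grimme, 1 atm) above the separated molecules in the gas phase is 12.5 kcal/mol at B3LYP-D3(BJ)/def2-SVP, 15.3 kcal/mol at M06-2X/6-311+G(d,p), 12.7 kcal/mol at M06-2X/6-31G(d), 10.5 kcal/mol at PBE0-D3(BJ)/def2-SVP and 13.8 kcal/mol at PBE0-D3(BJ)/def2-TZVP. The blind forecast of 19.0 kcal/mol for the barrier in free energy (low modes after Grimme, 1 atm) above the separated molecules at PBE0-D3(BJ)/def2-TZVP//B3LYP-D3(BJ)/def2-SVP in the gas phase turned out 5.2 kcal/mol too high.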